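Question: for the loss of carbon dioxide from `O=C1NCCO1` to give `C1CN1` and `O=C=O`, how high is the barrier, and how does the number move when the level of theory is changed?

Answer. Start from the labelled reaction, `O=[C:6]1[O:9][CH2:5]C[NH:4]1>>C1[NH:4][CH2:5]1.O=[C:6]=[O:9]`. The reactant is a ring of five atoms. The carbonyl carbon C6 carries an oxygen outside the ring and is bonded within the ring to the nitrogen N4 on one side and to the oxygen O9 on the other. N4 bears one hydrogen and is joined to an unlabelled methylene group. That methylene group is joined to the methylene carbon C5, and C5 is bonded to O9, which completes the ring.

The products tell which bonds must change. In the ring of three atoms, N4 is bonded to C5, so N4-C5 forms. Carbon dioxide leaves with C6 and O9, so C5-O9 breaks and C6-N4 breaks. C6-O9 is drawn single in the reactant and double in the product, so it rises to a double bond. The four reacting atoms N4, C5, O9 and C6 form a ring of four atoms at the saddle point.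

The saddle point and the minima on both sides of it were optimised at B3LYP-D3(BJ)/def2-SVP in the gas phase; every other level is a single point on those geometries. Three things are open. How high is the barrier at the level of the geometries? What do the other levels give for it? What do they give for the reaction energy?

As a convention for what comes next, energies are given in electronic energy at B3LYP-D3(BJ)/def2-SVP in the gas phase, unless something else is named, and a barrier is counted from the minimum at the reactant end of the path.

For the climb to the saddle point, the calculation gives that on the geometries optimised at B3LYP-D3(BJ)/def2-SVP, the saddle point's and those of the minima on both sides, the barrier in electronic energy above the minimum at the reactant end of the path in the gas phase comes to 76.2 kcal/mol at B3LYP-D3(BJ)/def2-SVP, 76.6 kcal/mol at B3LYP/def2-SVP, 81.0 kcal/mol at M06-2X/def2-TZVP and 78.7 kcal/mol at ωB97M-V/def2-TZVP.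

Next the reaction energies, in the same order of levels. At the level of the geometries the calculation gives a 20.4 kcal/mol reaction energy in electronic energy between the minima at the two ends of the path at B3LYP-D3(BJ)/def2-SVP in the gas phase. With the dispersion term left out it gives a 19.3 kcal/mol reaction energy in electronic energy between the minima at the two ends of the path at B3LYP/def2-SVP//B3LYP-D3(BJ)/def2-SVP in the gas phase. The third level gives a 16.9 kcal/mol reaction energy in electronic energy between the minima at the two ends of the path at M06-2X/def2-TZVP//B3LYP-D3(BJ)/def2-SVP in the gas phase. The fourth level gives an 18.4 kcal/mol reaction energy in electronic energy between the minima at the two ends of the path at ωB97M-V/def2-TZVP//B3LYP-D3(BJ)/def2-SVP in the gas phase.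

Now the shifts of the barrier against the level of the geometries. As for the dispersion term, at B3LYP-D3(BJ)/def2-SVP, in electronic energy, the D3(BJ) dispersion term moves the barrier, counted from the minimum at the reactant end of the path, by 0.4 kcal/mol, which counts as about the same. For the third level, set against B3LYP-D3(BJ)/def2-SVP, M06-2X/def2-TZVP//B3LYP-D3(BJ)/def2-SVP raises the barrier, counted from the minimum at the reactant end of the path, by 4.8 kcal/mol, both in electronic energy in the gas phase. For the fourth level, set against B3LYP-D3(BJ)/def2-SVP, ωB97M-V/def2-TZVP//B3LYP-D3(BJ)/def2-SVP raises the barrier, counted from the minimum at the reactant end of the path, by 2.5 kcal/mol, both in electronic energy in the gas phase.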